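`N#C[C@H](O)[CH2:4][OH:3]`

Start with the groups on the drawing: the reacting atoms are the hydroxymethyl end of a three-carbon chain, and the carbon right next to C4 is a stereocentre that carries another hydroxyl group and a cyano group: `N#C[C@H](O)[CH2:4][OH:3]>>[H][H].N#C[C@H](O)[CH:4]=[O:3]`. A hydrogen-hydrogen bond forms, a carbon-hydrogen bond breaks, a hydrogen-oxygen bond breaks and a carbon-oxygen single bond becomes a double bond: this pattern the step shares with the other members of its class, steps that start from one molecule, all from two public data sets, all recomputed alike. For the class it counts which bonds change and which of them share an atom, nothing else in the molecule; no member has more than 9 non-hydrogen atoms.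

The reactant `N#C[C@H](O)[CH2:4][OH:3]` is one neutral molecule with no partner. C4 is a methylene carbon, and it bears H4, one further hydrogen, the oxygen O3 and the stereocentre. O3 is a plain alcohol oxygen, bonded to C4 and to H3. The two hydrogens of interest therefore start on neighbouring atoms, H4 on carbon and H3 on oxygen. Two bonds break in this step: C4-H4 and O3-H3. One bond forms, H3-H4, and it joins those two hydrogens to each other. O3-C4 rises to a double bond. At the saddle point the reacting atoms form a ring of four atoms, made up of C4, O3, H3 and H4. The products are molecular hydrogen, `[H][H]`, and the aldehyde `N#C[C@H](O)[CH:4]=[O:3]`, in which C4 now bears a single hydrogen and O3 bears none.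

Barriers from the minimum at the reactant end of the path, in electronic energy, in the gas phase, on geometries optimised at B3LYP-D3(BJ)/def2-SVP. This step's barrier is 94.9 kcal/mol at M06-2X/def2-TZVP and 93.3 kcal/mol at ωB97M-V/def2-TZVP: it moves by -1.6 kcal/mol. For that change the class's median is -1.8 kcal/mol over 106 steps computed alike; eight of ten lie between -2.7 kcal/mol and -1.4 kcal/mol; this step lies inside that span. An estimate for a next step of the class computed alike: its barrier at M06-2X/def2-TZVP and the class's median on top, 0.9 kcal/mol either way, for the barrier at ωB97M-V/def2-TZVP; eight of ten or more of the counted steps bear that out. This step's own two misses: 1.6 kcal/mol with nothing added, 0.2 kcal/mol with the median added (93.1 kcal/mol against 93.3 kcal/mol); the second is within the allowance. This step belongs to the 106 steps counted.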